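`C[N-:1][N+:3]#[C:7]c1ccc(F)cc1.Br[C:2]#[CH:4]`

Methyl on N1 and a para-fluorophenyl group on C7, bromine on C2 and hydrogen on C4: these are the groups at the reacting atoms in `C[N-:1][N+:3]#[C:7]c1ccc(F)cc1.Br[C:2]#[CH:4]>>C[n:1]1[n:3][c:7](-c2ccc(F)cc2)[c:2](Br)[cH:4]1`. As drawn, from left to right, this step is a 1,3-dipolar cycloaddition of a nitrile imine to an alkyne. The nitrile imine `C[N-:1][N+:3]#[C:7]c1ccc(F)cc1` is an open chain of three atoms, N1, N3 and C7. N1 carries the methyl group and the formal negative charge. N3 carries the formal positive charge, bears no substituent, and is joined to C7 by a triple bond as drawn. C7 bears the aryl ring, whose fluorine stands para to the point of attachment. The alkyne `[CH:4]#[C:2]Br` is a terminal one: C2 and C4 are joined by a triple bond, C2 bears the bromine and C4 its single hydrogen. Two bonds form, and they join the ends of the chain to the two alkyne carbons. C7-C2 forms between the aryl-bearing carbon and the bromine-bearing carbon, and N1-C4 forms between the methyl-bearing nitrogen and the hydrogen-bearing carbon. N3 gains no new partner. No bond breaks and no atom leaves: the bromine, the hydrogen, the methyl group and the aryl group all stay on the atoms that carried them. Neither triple bond of the reactants stands in the product as drawn: C7 and N3 are joined by a ring bond there, and so are C2 and C4. The product `Cn1cc(Br)c(-c2ccc(F)cc2)n1` is a neutral pyrazole, with a five-membered ring that is new in this step and no formal charges. Counted from the separated molecules: electronic energies, gas phase, geometries from B3LYP-D3(BJ)/def2-SVP throughout. This step's barrier is 11.7 kcal/mol at B3LYP/def2-SVP and 4.3 kcal/mol at B3LYP-D3(BJ)/def2-SVP: it moves by -7.4 kcal/mol. In its class, 103 steps computed alike, the same change comes to -5.8 kcal/mol in the median and to between -7.5 kcal/mol and -4.8 kcal/mol in eight of ten: this step lies inside that span. For a next step of this class computed alike: add the class's median to the barrier at B3LYP/def2-SVP and allow for 1.7 kcal/mol: so near the sum came to the barrier at B3LYP-D3(BJ)/def2-SVP in eight of ten or more of these steps. On this step itself 11.7 kcal/mol with the median added gives 5.9 kcal/mol, 1.6 kcal/mol from the 4.3 kcal/mol at B3LYP-D3(BJ)/def2-SVP: within that allowance.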